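What could the forecaster see, and what was hidden from it? It had the two drawn structures, the list of changing bonds, the level and the medium; every number of the calculation was out of its sight. The reactant is `[H]/N=[CH:2]\[C:3](C)(C)[CH:8]=[C:7]=O` and the product is `[H]/N=[CH:2]\[C:7](=O)[CH:8]=[C:3](C)C`. Anyone can read the change off these drawings. C2, the imine carbon, is bonded to C3 in the reactant and to C7 in the product. C3-C2 breaks. C7-C2 forms. C7-C8 drops to a single bond, and C3-C8 rises to a double bond. C3 bears two methyl groups on both sides, and C7 bears the oxygen on both sides. The reacting atoms C2, C3, C8 and C7 make a ring of four atoms at the transition state.

What did the forecaster make of this? The forecaster reasoned that a shift of a carbon group through a four-centre arrangement should be demanding, since the migrating carbon would have to keep partial bonding to both termini. It thought that two things would soften the demand. The forecaster judged the ketene carbon to be electrophilic and open to approach by the migrating carbon. It reasoned that the nitrogen lone pair could assist and that positive charge would build on the carbon bearing the two methyl groups. The forecaster assumed a product much more stable than the reactant, and it expected this to pull the barrier down further. On the geometry, the forecaster reasoned that a strongly exothermic step should shift the transition state toward the reactant side, so that the breaking bond would be stretched while the forming bond would be the longer of the two. It argued that the four-membered geometry would force the two distances to be alike, and it concluded that the transition state would be central.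

What has to be known to test the geometry? The two distances in the four-membered ring come into question, and the calculation gives lengths of 2.08 Å for C3-C2 and 1.87 Å for C7-C2 at the transition state. How much bonding do these distances carry? A convention is needed for that: the charges are IAO charges and the bond orders are of Wiberg's kind, in the IAO basis, at B3LYP-D3(BJ)/def2-SVP on the data set's geometries. The calculation gives a bond order of 0.40 for C3-C2 at the transition state and a bond order of 0.51 for C7-C2. On the share of change at the saddle point: the two forming and breaking bonds have made 56% of their change in bond order on average. Where does the charge sit? The calculation gives a charge of 0.17 e on C3 and a charge of 0.33 e on C7.

How high is the saddle point? An energy needs its convention stated: the level is B3LYP-D3/TZVP in the gas phase and the energies are given in electronic energy, unless something else is named; a barrier is counted from the reactant as the data set optimised it on its own. The energies are the RGD1 data set's own, at B3LYP-D3/TZVP; the set assigned the saddle point to this reaction with a trained classifier and reports no path followed from it at a DFT level; bond orders and charges are ours, at B3LYP-D3(BJ)/def2-SVP on the data set's geometries. The data set lists this step in the opposite direction: the side told here as the reactant is the one that it lists as the product, and the barrier told here is counted from the data set's own energies of the saddle point and of that side. For the height, the calculation gives a 68.9 kcal/mol barrier in electronic energy at B3LYP-D3/TZVP in the gas phase (above the reactant as the data set optimised it on its own). What separates the two sides? The calculation gives a reaction energy of -7.7 kcal/mol in electronic energy at B3LYP-D3/TZVP in the gas phase (between the molecules of the two sides, each as the data set optimised it on its own). For the way back, the calculation gives a reverse barrier in electronic energy at B3LYP-D3/TZVP in the gas phase (above the product as the data set optimised it on its own) that comes to 76.5 kcal/mol.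

Now the verdicts, item by item. On the breaking bond: the blind forecast of 2.05 Å for C3-C2 at the transition state came out 0.03 Å too short, which counts as a hit. On the forming bond: the forecast of 2.15 Å for C7-C2 came out 0.28 Å too long. On the look of the saddle point: the blind forecast that the transition state would be central holds: the saddle point is central. On the barrier: the blind forecast of 36.0 kcal/mol for the barrier in electronic energy at B3LYP-D3/TZVP in the gas phase (above the reactant as the data set optimised it on its own) came out 32.9 kcal/mol too low.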